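`C=C[C:5]#[N+:9][O-:6].c1csc([CH:7]=[O:4])c1`

The question is what happens to the barrier and to the transition state of this ring-forming step with the thiophene aldehyde when the group on C5 changes from hydrogen to vinyl.

In both reactions the aldehyde `[O:4]=[CH:7]c1cccs1` stays the partner, and the reacting atoms stay C5, N9 and O6 on one side, O4 and C7 on the other. As drawn for the vinyl case, `C=C[C:5]#[N+:9][O-:6].c1csc([CH:7]=[O:4])c1>>C=C[C:5]1=[N:9][O:6][C@@H:7](c2cccs2)[O:4]1`, the aldehyde oxygen O4 bonds to C5 and the aldehyde carbon C7 bonds to O6. C5-O4 and O6-C7 are the two new bonds, O4-C7 drops to a single bond, C5-N9 goes from a triple to a double bond, and the formal charges on N9 and O6 are gone in the product. The one change is the group on C5: the hydrogen member starts from `[CH:5]#[N+:9][O-:6]`, the vinyl member from `C=C[C:5]#[N+:9][O-:6]`. C5 gains a bond in this step, and the group sits directly on that reacting atom. The double bond of the vinyl group stands next to C5 and is drawn unchanged on both sides.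

That leaves some questions. How high is the barrier in each member? What has become of each new bond at the transition state? How evenly do the two bonds change, and where does the step end?

On the energy scale, the level is ωB97M-V/def2-TZVP//B3LYP-D3(BJ)/def2-SVP in the gas phase, the energies are given in electronic energy and a barrier is counted from the separated molecules, unless something else is named. In the calculation, going from the hydrogen member to the vinyl member lowers the barrier in electronic energy above the separated molecules at ωB97M-V/def2-TZVP//B3LYP-D3(BJ)/def2-SVP in the gas phase by 5.2 kcal/mol, from 17.4 kcal/mol to 12.2 kcal/mol.

Now the transition state of each member, where the reacting atoms form a ring of five atoms. C5 carries the group that was changed. The bond to ask about next is C5-O4, and then O6-C7, on the other side of the ring. How far has each come in the two members? The bond orders are of Wiberg's kind, in the IAO basis, at B3LYP-D3(BJ)/def2-SVP. Measured that way, the two members are about the same in the mean share of their change in bond order that the two forming bonds have made, the share of its change in bond order that C5-O4 has made and the share of its change in bond order that O6-C7 has made, all at the transition state. As for the position along the path, the transition state is early in both members.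

How evenly do C5-O4 and O6-C7 change? The synchronicity at the transition state of the hydrogen member, 0.84, is smaller than that at the transition state of the vinyl member, 0.90.

The step ends at the ring `[CH:5]1=[N:9][O:6][C@@H:7](c2cccs2)[O:4]1` in the hydrogen member and at `C=C[C:5]1=[N:9][O:6][C@@H:7](c2cccs2)[O:4]1` in the vinyl member, with the vinyl group still on C5. Comparing the two ends of the path, the reaction energy in electronic energy between the separate, relaxed molecules of the two sides at ωB97M-V/def2-TZVP//B3LYP-D3(BJ)/def2-SVP in the gas phase for the vinyl member, -36.8 kcal/mol, is lower than that for the hydrogen member, -34.2 kcal/mol.

Finally, with the method that gave the geometries, the barrier in electronic energy above the separated molecules at B3LYP-D3(BJ)/def2-SVP in the gas phase for the vinyl member, 9.1 kcal/mol, is lower than that for the hydrogen member, 14.5 kcal/mol.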